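I start at the reactant end, with every bond still as drawn. The molecule is `CN1[CH:3]2[N:6]=[C:2](N)[C:1]12N`. I read it slowly. A nitrogen that carries a methyl group is bonded to C3 and to C1. C3 and C1 are bonded to each other. That makes a ring of three atoms. C3 also carries a hydrogen and is bonded to N6. N6 is double-bonded to C2, and C2 is bonded to C1. That makes a second ring, of four atoms: C3, N6, C2, C1. The two rings share one edge, the bond C1-C3. An amino group stands on C2 and another on C1.

Now the product, `Cn1[cH:3][n:6][c:2](N)[c:1]1N`. I count its ring: the methylated nitrogen, C3, N6, C2, C1. Five atoms, one ring. Both amino groups are where they were. The methyl group is where it was. I compare the two drawings atom by atom. No new bond is needed. C1-C3 breaks, and the two small rings merge into one ring of five atoms. Around that ring the double bonds are drawn in new places. I leave those to the drawing and follow the shared edge.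

My questions are these. Where does C1-C3 stand at the start of the stretch in which the bonds change? Where on that stretch does the transition state lie? Do the bond changes come in one stage or in several? How high is the barrier?

I need two conventions in place. On the bonds, charges are IAO charges and bond orders are Wiberg bond orders in the IAO basis. On the energies, what follows is electronic energy at B3LYP-D3(BJ)/def2-SVP in the gas phase wherever nothing else is named, with each barrier counted from the minimum at the reactant end of the path.

I look at the shared edge near the start of the stretch, where the calculation gives this: at 2% of the stretch of the path in which the bonds change the electronic energy at B3LYP-D3(BJ)/def2-SVP in the gas phase is 4.0 kcal/mol above the minimum at the reactant end of the path, with C1-C3 at 1.53 Å (bond order 0.88).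

Next I ask for the course of the change as a whole. Along the path the bonds change in one stage. For the shared edge itself, C1-C3 reaches half of its change at 80% of the stretch of the path in which the bonds change.

Now the top of the path. Where is it? By the calculation, the transition state comes at 94% of that stretch. Judged by how far the bond changes have come, the transition state is late.

How high is it? For the opening of the two small rings the calculation gives a 25.0 kcal/mol barrier in electronic energy above the minimum at the reactant end of the path at B3LYP-D3(BJ)/def2-SVP in the gas phase. On the same geometries the second method gives a 27.1 kcal/mol barrier in electronic energy above the minimum at the reactant end of the path at ωB97M-V/def2-TZVP//B3LYP-D3(BJ)/def2-SVP in the gas phase.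

One place remains, the end of the stretch. I look at the two carbons of the former shared edge once again. There the calculation shows that at 100% of the stretch of the path in which the bonds change the electronic energy at B3LYP-D3(BJ)/def2-SVP in the gas phase is 24.2 kcal/mol above the minimum at the reactant end of the path, with C1-C3 at 1.96 Å (bond order 0.17).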